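An oxygen has to cross a small ring. That was the forecaster's first thought on seeing `[H]/N=[CH:5]\[C:8](=C)[CH:4](N)[OH:2]` and its two fragments, `C=[C:8]=[CH:4]N` and `[H]/N=[CH:5]\[OH:2]`. I follow its reasoning from the structures.

I read the drawing. O2 is the hydroxyl oxygen and sits on C4. C4 also carries an amino group. C4 is joined to C8, and C8 bears a terminal methylene group. C8 is joined to C5, the imine carbon. In the step C5-O2 forms. C8-C5 breaks. C4-O2 breaks. The reacting atoms C5, C8, C4 and O2 close a ring of four atoms. One molecule becomes two.

Now the forecast. The forecaster reasoned that a four-membered array is costly to pass. It thought that moving a heavy atom through it would cost extra compared with moving a hydrogen. So a tall barrier was expected at the outset. Then it looked for help. The forecaster argued that the amino lone pair could feed into C4 as the old carbon-oxygen bond lengthens. It held that the methylene group on C8 would let the electrons of the breaking carbon-carbon bond flow into a cumulated double bond. The forecaster pictured the imine nitrogen taking up density as oxygen attacks C5. With this help the barrier was expected to come down from the unassisted cost of the ring.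

On the geometry, the forecaster pictured an ionization of the old carbon-oxygen bond, with the freed oxygen then captured by the imine carbon. The old bond was therefore expected to be stretched beyond bonding distance at the saddle point. The new one was expected to be still rather long.

On the position, the forecaster counted bonds. It reasoned that a carbon-carbon and a carbon-oxygen single bond would be given up against one new carbon-oxygen bond and one extra double bond. The reaction should then cost energy, and the forecaster inferred that this would push the transition state toward the products.

That is the forecast. Now I go to the calculation, geometry ahead of energy.

I start with where the bonds begin. The calculation gives C4-O2 measuring 1.43 Å at the reactant end of the path and C8-C5 measuring 1.49 Å. At the saddle point it gives lengths of 1.67 Å for C5-O2 and 1.57 Å for C8-C5 and 2.15 Å for C4-O2 at the transition state. The new bond ends as C5-O2 measuring 1.34 Å at the product end of the path. The saddle point itself has a single imaginary frequency of 511i cm-1.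

What moves in that mode? In the calculation, of the stretching of the three forming and breaking bonds in the imaginary mode, C5-O2 makes up 60%. Next, of the stretching of the three forming and breaking bonds in the imaginary mode, C4-O2 makes up 34%. The carbon-carbon bond is left: of the stretching of the three forming and breaking bonds in the imaginary mode, C8-C5 makes up 6%.

How far has each bond changed? A convention comes in here: charges are IAO charges and bond orders are Wiberg bond orders in the IAO basis, at B3LYP-D3(BJ)/def2-SVP. The calculation finds that C4-O2 has covered 74% of the way to its product bond order at the transition state. It finds that C5-O2 has covered 51% of the way to its product bond order. And C8-C5 has covered 19% of the way to its product bond order. Side by side, the bond order of C4-O2 at the transition state, 0.25, is smaller than that of C8-C5, 0.84. For the sequence, along the path C8-C5 lags behind C4-O2, and along the path C8-C5 lags behind C5-O2. For the whole route, the path runs in two stages through a single transition state, with no minimum between them. The overall measure: on average the three forming and breaking bonds stand at 48% of their change in bond order at the transition state.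

I check the oxygen. The calculation gives O2 with a charge of -0.55 e at the reactant end of the path and then O2 with a charge of -0.64 e at the transition state.

Now the energy. For what comes next, the level is M06-2X/def2-TZVP//B3LYP-D3(BJ)/def2-SVP in the gas phase and the energies are given in electronic energy, unless something else is named; a barrier is counted from the minimum at the reactant end of the path. The calculation gives a 67.2 kcal/mol barrier in electronic energy above the minimum at the reactant end of the path at M06-2X/def2-TZVP//B3LYP-D3(BJ)/def2-SVP in the gas phase. From end to end it gives a reaction energy of 17.8 kcal/mol in electronic energy between the minima at the two ends of the path at M06-2X/def2-TZVP//B3LYP-D3(BJ)/def2-SVP in the gas phase.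

I take the guesses one at a time.

On the height: the blind forecast of 40.0 kcal/mol for the barrier in electronic energy above the minimum at the reactant end of the path at M06-2X/def2-TZVP//B3LYP-D3(BJ)/def2-SVP in the gas phase came out 27.2 kcal/mol too low.

On the place of the saddle point along the path: the blind forecast that the transition state would be late does not hold: the transition state is central.

On the new carbon-oxygen bond: the blind forecast of 1.95 Å for C5-O2 at the transition state came out 0.28 Å too long.

On the old carbon-oxygen bond: the forecast of 2.05 Å for C4-O2 came out 0.10 Å too short, which counts as a hit.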